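Let us walk through this case together. What could the forecaster see? It saw the structures, the bonds that change, the level, the medium and the question asked. What could it not see? It saw no number of the calculation. You get the same view now: `Cc1cc(NC(=O)n2ccc3cc(Oc4ncnc5c4C[N@H+:3]([C@:8](Oc4ccccc4)(OC(C)(C)C)[O-:6])C5)ccc32)no1.[nH:10]1cccc[c:5]1=[O:4]>>n1c2c(C[N:3]([C@:8](OC(C)(C)C)([OH:6])Oc3ccccc3)C2)c(nc1)Oc1ccc2n(ccc2c1)C(Nc1noc(c1)C)=O.[n:10]1[c:5](cccc1)[OH:4]`.

Read the left side with care. N3 carries H3 and a formal plus charge, and O6 on C8 carries a formal minus charge. C8 also bears a phenoxy group and a tert-butoxy group. In the pyridone, N10 carries H10, and C5 carries the carbonyl oxygen O4. Now read the right side. The former H10 sits on O6 and the former H3 sits on O4, and no formal charge remains. Two bonds form, O6-H10 and H3-O4, and two break, N3-H3 and N10-H10.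

What happens here is a proton relay via 2-pyridone that turns a zwitterionic tetrahedral adduct into the neutral form.

What would you reason from those drawings alone? The forecaster reasoned that charge separation across nearby atoms should be very costly in the gas phase. It expected the neutralising of that separation to release much energy. The forecaster pictured both proton pairs close together in the reactant. The forecaster concluded that this drive should keep the barrier down.

And what of the two protons? The forecaster judged the alkoxide oxygen O6 to be by far the strongest base present. It expected H10 to be heavily drawn toward O6, with N10-H10 clearly stretched at the saddle point. The forecaster reasoned that O4 should be a weak base until N10 gives up its proton. It expected H3 to stay somewhat short of a finished hydroxyl bond to O4.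

Now you can open the calculation.

Both geometries and energies rest on OrbMol v2, which is a neural network potential.

Values are gas-phase electronic energy, measured from the path's first minimum; at the reactant end the molecules lie together as one complex.

How high is the climb, then? The computation shows a 6.2 kcal/mol barrier, and the blind guess of 3.0 kcal/mol for the barrier lay 3.2 kcal/mol too low. The start is one located arrangement of the partners, in one conformer, which need not be the lowest.

Beside that barrier stands a -1.3 kcal/mol reaction energy, from the first minimum to the last, with the products still together as one complex. At this level and between these two minima, the step releases less energy than the forecaster expected.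

Turn next to the bonds themselves. On the left of the equation you see N3-H3 measuring 1.05 Å at the reactant end of the path and N10-H10 measuring 1.05 Å at the path's start.

How far have the bonds changed at the transition state? Bond orders are Wiberg values, taken from GFN2-xTB. The proton H10 sits between N10-H10 with a bond order of 0.41 at the saddle point and O6-H10 with a bond order of 0.46. The proton H3 sits between N3-H3 with a bond order of 0.52 and H3-O4 with a bond order of 0.36. Two carbon-oxygen bonds belong in this picture as well, C8-O6 with a bond order of 1.14 and O4-C5 with a bond order of 1.33.

Now for the distances, which you can set against those bond orders. Around H10 the optimised structure shows N10-H10 of length 1.30 Å in the transition structure.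

The guess of 1.28 Å for N10-H10 ended up 0.02 Å too short.

Compare the two bonds to nitrogen: N3-H3 in the transition structure, 1.21 Å, is shorter than N10-H10, 1.30 Å. In the product, the two new bonds show an O6-H10 distance of 1.00 Å at the product end of the path and H3-O4 measuring 1.00 Å at the product end.

And the same two bonds at the transition state? H3-O4 at the transition state, 1.28 Å, is longer than O6-H10, 1.19 Å.

The blind guess of 1.38 Å for H3-O4 at the saddle lay 0.10 Å too long. The potential approximates ωB97M-V/def2-TZVPD. To agree with DFT on like steps, the energy of the saddle point was lowered by three tenths of a kcal/mol. The electronic energies contain no zero-point energy, while a hydrogen moves in this step.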